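Let us start with what is drawn on the board, `OC[C:7]([CH2:2][CH2:8][CH:5]=[CH2:6])=[CH2:9]`. A hydroxymethyl group sits on C7, and C7 also carries the methylene end C9 through a double bond. C7 is joined by a single bond to C2, C2 to C8 and C8 to C5, and C5 is doubly bonded to the terminal methylene C6. No substituent stands on any of the other five reacting carbons. So we have a chain of six carbons, C9, C7, C2, C8, C5 and C6, with a double bond at each end.

The step we want to follow is `OC[C:7]([CH2:2][CH2:8][CH:5]=[CH2:6])=[CH2:9]>>OC[C:7](=[CH2:2])[CH2:9][CH2:6][CH:5]=[CH2:8]`. C6-C9 forms and C8-C2 breaks. C5-C8 rises to a double bond and C2-C7 rises to a double bond, while C6-C5 drops to a single bond and C7-C9 drops to a single bond. Reading the two sides, we find one compound, `C=CCCC(=C)CO`, with the hydroxymethyl group still on C7.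

So the fork here lies in no bond at all. Both paths make and break exactly these bonds, and in each the reacting atoms form a ring of six atoms. What separates them is the name of that ring's shape: boat on one path, chair on the other.

Here we bring in a forecast made from the structures alone. The forecaster reasoned that the two three-carbon fragments would be staggered in the chair. The forecaster argued that they would be eclipsed in the boat, with the central carbons C7 and C5 pushed toward each other. The forecaster thought that the hydroxymethyl group on C7 would force neither shape. The forecaster expected that the chair path would have the lower barrier, and that the gap could be pinned to a single estimate.

The level is ωB97M-V/def2-TZVP//B3LYP-D3(BJ)/def2-SVP in the gas phase and the energies are given in electronic energy, unless something else is named; a barrier is counted from the reactant at its lowest located minimum. On the two shapes, the blind forecast that the chair path would have the lower barrier holds: the barrier in electronic energy above the reactant at its lowest located minimum at ωB97M-V/def2-TZVP//B3LYP-D3(BJ)/def2-SVP in the gas phase on the boat path, 45.0 kcal/mol, is higher than that on the chair path, 37.7 kcal/mol. The blind forecast of 7.0 kcal/mol for the gap by which the chair path would lie below the other, both barriers taken in electronic energy above the reactant at its lowest located minimum at ωB97M-V/def2-TZVP//B3LYP-D3(BJ)/def2-SVP in the gas phase, came out 0.3 kcal/mol too small, which counts as a hit.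

The chair path is favoured over the boat path, of the paths computed. In the calculation, the barrier in electronic energy above the reactant at its lowest located minimum at ωB97M-V/def2-TZVP//B3LYP-D3(BJ)/def2-SVP in the gas phase of the chair path lies 7.3 kcal/mol below that of the boat path. The computed results carry a second pair of barriers as well: the barrier in electronic energy above the reactant at its lowest located minimum at B3LYP-D3(BJ)/def2-SVP in the gas phase on the chair path, 32.5 kcal/mol, is lower than that on the boat path, 38.7 kcal/mol. Both paths link one compound to itself, and the reaction energy in electronic energy between the separate, relaxed molecules of the two sides at ωB97M-V/def2-TZVP//B3LYP-D3(BJ)/def2-SVP in the gas phase on the boat path, 0.0 kcal/mol, and that on the chair path, 0.0 kcal/mol, are about the same.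

Now we walk up to the saddle points themselves. Before we speak of how far the bonds have come, we fix one convention: the bond orders are of Wiberg's kind, in the IAO basis, at B3LYP-D3(BJ)/def2-SVP. The transition state is central in both paths. On how far the two bonds have travelled, the mean share of their change in bond order that the two forming and breaking bonds have made at the boat transition state, 50%, and that at the chair transition state, 50%, are about the same. The balance between them is a separate question, and here the synchronicity at the boat transition state, 0.88, is smaller than that at the chair transition state, 0.98.

Then we draw the partial bonds. The boat saddle point shows 2.17 Å for C6-C9 and 2.16 Å for C8-C2 at the boat transition state. At the chair saddle point we read 2.03 Å for C6-C9 and 2.04 Å for C8-C2 at the chair transition state.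

Does the barrier go along with the C8-C2 distance at the transition state?

In this pair the lower barrier in electronic energy above the reactant at its lowest located minimum at ωB97M-V/def2-TZVP//B3LYP-D3(BJ)/def2-SVP in the gas phase goes with the shorter C8-C2 distance at the transition state.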